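`COC[Se:9]C.CC(C)[C:5](=[O:1])[O:6][OH:2]`

How high is the barrier of this one step, once one asks which kind of energy and which level of theory the number belongs to?

Se9 carries a methyl group and a methoxymethyl group. In the peracid, O2 carries H2 and is bonded to O6; O6 sits on the carbonyl carbon C5, whose double-bonded oxygen is O1 and which also bears an isopropyl group. The reaction as drawn is `COC[Se:9]C.CC(C)[C:5](=[O:1])[O:6][OH:2]>>COC[Se@:9](C)=[O:2].CC(C)[C:5]([OH:1])=[O:6]`. Read from the two sides, Se9-O2 and H2-O1 form, and O2-H2 and O2-O6 break; C5-O1 drops to a single bond and O6-C5 rises to a double bond.

The step drawn here, read from left to right, is an oxidation of a selenide to the selenoxide by a peracid.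

What height does the saddle point of this step have in electronic energy? Where do the other kinds of energy place it? What do other levels give on the same geometries?

Here the level is ωB97M-V/def2-TZVP//B3LYP-D3(BJ)/def2-SVP in the gas phase, energies are told in electronic energy and a barrier is measured from the separated molecules, save where something else is named. For the bare electronic energy, the calculation finds a barrier of 14.9 kcal/mol at ωB97M-V/def2-TZVP//B3LYP-D3(BJ)/def2-SVP in the gas phase, in electronic energy, above the separated molecules.

Zero-point energy is the next kind, and with it the step has a barrier of 14.6 kcal/mol at ωB97M-V/def2-TZVP//B3LYP-D3(BJ)/def2-SVP in the gas phase, in electronic energy with zero-point energy, above the separated molecules. Enthalpy comes next, with a barrier of 14.8 kcal/mol at ωB97M-V/def2-TZVP//B3LYP-D3(BJ)/def2-SVP in the gas phase, in enthalpy, above the separated molecules. Free energy then brings a barrier of 26.1 kcal/mol at ωB97M-V/def2-TZVP//B3LYP-D3(BJ)/def2-SVP in the gas phase, in free energy (harmonic, 1 atm), above the separated molecules.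

The treatment of low modes after Grimme places the entropy of each vibration between that of a harmonic oscillator and that of a free rotor, the closer to the rotor the softer the vibration, while zero-point energy and enthalpy stay harmonic. With that treatment the step has a barrier of 27.5 kcal/mol at ωB97M-V/def2-TZVP//B3LYP-D3(BJ)/def2-SVP in the gas phase, in free energy (low modes after Grimme, 1 atm), above the separated molecules.

The standard state remains. Harmonic vibrations there give a barrier of 24.2 kcal/mol at ωB97M-V/def2-TZVP//B3LYP-D3(BJ)/def2-SVP in the gas phase, in free energy (harmonic, 1 M), above the separated molecules. With low modes after Grimme the figure is a barrier of 25.6 kcal/mol at ωB97M-V/def2-TZVP//B3LYP-D3(BJ)/def2-SVP in the gas phase, in free energy (low modes after Grimme, 1 M), above the separated molecules.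

The level of theory is the other thing varied, and the geometries stay as they are. With the saddle point and the minima on both sides kept as optimised at B3LYP-D3(BJ)/def2-SVP, the barrier in electronic energy above the separated molecules in the gas phase comes to 2.7 kcal/mol at B3LYP-D3(BJ)/def2-SVP, 7.1 kcal/mol at B3LYP/6-31G(d), 2.3 kcal/mol at B3LYP-D3(BJ)/6-31G(d), 4.4 kcal/mol at B3LYP-D3(BJ)/def2-TZVP and 14.9 kcal/mol at ωB97M-V/def2-TZVP.

Each remaining level can now be set against the level of the geometries. For the first pair, with B3LYP-D3(BJ)/def2-SVP as the reference, B3LYP/6-31G(d)//B3LYP-D3(BJ)/def2-SVP gives a barrier, counted from the separated molecules, that is 4.4 kcal/mol higher, in electronic energy in the gas phase. Next, with B3LYP-D3(BJ)/def2-SVP as the reference, B3LYP-D3(BJ)/6-31G(d)//B3LYP-D3(BJ)/def2-SVP moves the barrier, counted from the separated molecules, by no more than 0.4 kcal/mol, in electronic energy in the gas phase: the two values count as about the same. Then, with B3LYP-D3(BJ)/def2-SVP as the reference, B3LYP-D3(BJ)/def2-TZVP//B3LYP-D3(BJ)/def2-SVP gives a barrier, counted from the separated molecules, that is 1.7 kcal/mol higher, in electronic energy in the gas phase.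

Where does the step lead?

The path shows a -40.9 kcal/mol reaction energy at B3LYP-D3(BJ)/def2-SVP in the gas phase, in electronic energy, between the minima at the two ends of the path. The step ends in a -42.3 kcal/mol reaction energy at ωB97M-V/def2-TZVP//B3LYP-D3(BJ)/def2-SVP in the gas phase, in electronic energy, between the minima at the two ends of the path.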